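Let me start you with the bonds: you have to make two in `C1CC1[N+:1](=[CH2:3])[O-:4].CC[C:6](C)=[CH2:9]>>CC[C@:6]1(C)[O:4][N:1](C2CC2)[CH2:3][CH2:9]1`, where C3-C9 forms and O4-C6 forms. In the same step C3-N1 drops to a single bond and C9-C6 drops to a single bond. What do you start from? One partner is `C1CC1[N+:1](=[CH2:3])[O-:4]`, with C3, N1 and O4 in a row, a three-membered ring on N1, the formal positive charge on N1 and the formal negative charge on O4. The other is `CC[C:6](C)=[CH2:9]`, whose C9 is a methylene end and whose C6 carries a methyl group and an ethyl group.

Is that the one way to join them? Swap the ends of the alkene and you get `C1CC1[N+:1](=[CH2:3])[O-:4].CC[C:6](C)=[CH2:9]>>CC[C@@:6]1(C)[CH2:3][N:1](C2CC2)[O:4][CH2:9]1`, where C3-C6 forms and O4-C9 forms. That is your fork: C6 ends up bonded to O4 or to C3. Each branch then comes under two names, endo and exo, with the methyl group as the reference on the alkene. The two members of a branch make the same bonds and differ by that name. You therefore have four paths to follow: the endo substituted carbon at oxygen path, giving `CC[C@@]1(C)CCN(C2CC2)O1`; the endo substituted carbon at carbon path and the exo substituted carbon at carbon path, both giving `CC[C@]1(C)CON(C2CC2)C1`; and the exo substituted carbon at oxygen path, giving `CC[C@]1(C)CCN(C2CC2)O1`. The products drawn for the endo and exo substituted carbon at oxygen paths are mirror images, but the hand shown is arbitrary: each path gives both enantiomers. Each product holds a ring of five atoms.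

What is open? How far have the new bonds come at each transition state, how high is each barrier, and does the branch or the name make the difference?

Two terms before you go on: by bond order is meant the Wiberg bond order in the IAO basis, by charge the IAO charge, at B3LYP-D3(BJ)/def2-SVP. At all four transition states the reacting atoms form a ring of five atoms. Take the saddle points in turn. The calculation finds 2.18 Å for C3-C9 and 2.18 Å for O4-C6 at the transition state of the endo substituted carbon at oxygen path; the transition state of the endo substituted carbon at oxygen path is early. Next comes 2.11 Å for C3-C6 and 2.12 Å for O4-C9 at the transition state of the endo substituted carbon at carbon path; the transition state of the endo substituted carbon at carbon path is central. Then comes 2.11 Å for C3-C6 and 2.12 Å for O4-C9 at the transition state of the exo substituted carbon at carbon path; the transition state of the exo substituted carbon at carbon path is central. The remaining path has 2.18 Å for C3-C9 and 2.18 Å for O4-C6 at the transition state of the exo substituted carbon at oxygen path; the transition state of the exo substituted carbon at oxygen path is early.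

How high are the barriers? A word on the energies: what follows is electronic energy at ωB97M-V/def2-TZVP on geometries from B3LYP-D3(BJ)/def2-SVP in the gas phase, with each barrier counted from the separated molecules, wherever nothing else is named. In the calculation, in rising order of the barrier in electronic energy above the separated molecules at ωB97M-V/def2-TZVP//B3LYP-D3(BJ)/def2-SVP in the gas phase: the exo substituted carbon at oxygen path, 15.7 kcal/mol, and the endo substituted carbon at oxygen path, 15.8 kcal/mol, about the same; the exo substituted carbon at carbon path, 17.6 kcal/mol, and the endo substituted carbon at carbon path, 17.7 kcal/mol, about the same. Can you name a winner inside the oxygen branch? The exo substituted carbon at oxygen path and the endo substituted carbon at oxygen path lie too close to name a winner. And the gap between those two? The barrier in electronic energy above the separated molecules at ωB97M-V/def2-TZVP//B3LYP-D3(BJ)/def2-SVP in the gas phase of the endo substituted carbon at oxygen path and that of the exo substituted carbon at oxygen path lie 0.1 kcal/mol apart, which counts as about the same. Now set the carbon branch beside the exo substituted carbon at oxygen path. By the computed energies, the barrier in electronic energy above the separated molecules at ωB97M-V/def2-TZVP//B3LYP-D3(BJ)/def2-SVP in the gas phase of the exo substituted carbon at carbon path lies 1.9 kcal/mol above that of the exo substituted carbon at oxygen path. Likewise, the barrier in electronic energy above the separated molecules at ωB97M-V/def2-TZVP//B3LYP-D3(BJ)/def2-SVP in the gas phase of the endo substituted carbon at carbon path lies 2.0 kcal/mol above that of the exo substituted carbon at oxygen path. Across the four paths you have a range of 2.0 kcal/mol between the lowest and the highest value of the barrier in electronic energy above the separated molecules at ωB97M-V/def2-TZVP//B3LYP-D3(BJ)/def2-SVP in the gas phase in the series.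

What tells the transition states apart? Look at the charges, beginning with the alkene carbons. They carry a charge of -0.33 e on C9 at the transition state of the endo substituted carbon at oxygen path and a charge of 0.09 e on C6. On the other branch of the fork they carry a charge of -0.01 e on C6 at the transition state of the endo substituted carbon at carbon path and a charge of -0.23 e on C9. Now turn to O4, the atom with the formal negative charge in `[CH2:3]=[N+:1]([O-:4])C1CC1`. At the saddle points, in rising order of the charge on O4 at the transition state: the endo substituted carbon at oxygen path, -0.46 e, and the exo substituted carbon at oxygen path, -0.46 e, about the same; the endo substituted carbon at carbon path, -0.43 e, and the exo substituted carbon at carbon path, -0.43 e, about the same. Does the charge on O4 go along with the barrier here?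

Among the four paths, in every pair that differs in both, the lower barrier in electronic energy above the separated molecules at ωB97M-V/def2-TZVP//B3LYP-D3(BJ)/def2-SVP in the gas phase goes with the more negative charge on O4 at the transition state.

Now look at the product side. As computed, in rising order of the reaction energy in electronic energy between the separate, relaxed molecules of the two sides at ωB97M-V/def2-TZVP//B3LYP-D3(BJ)/def2-SVP in the gas phase: the endo substituted carbon at oxygen path, -36.2 kcal/mol, and the exo substituted carbon at oxygen path, -36.2 kcal/mol, about the same; the endo substituted carbon at carbon path, -31.1 kcal/mol, and the exo substituted carbon at carbon path, -31.1 kcal/mol, about the same. Does the reaction energy go along with the barrier here?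

Among the four paths, in every pair that differs in both, the lower barrier in electronic energy above the separated molecules at ωB97M-V/def2-TZVP//B3LYP-D3(BJ)/def2-SVP in the gas phase goes with the lower reaction energy between the separate, relaxed molecules of the two sides.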